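`C=CC[N+:7](=[CH2:8])[O-:4].CN(C)C(=O)[CH:6]=[CH2:9]`

What happens to the cycloaddition of the dipole `C=CC[N+:7](=[CH2:8])[O-:4]` with an alkene when the dimethylcarbamoyl group on C6, as in `[CH2:9]=[CH:6]C(=O)N(C)C`, gives way to the acetyl(methyl)amino group, as in `C=CN(C)C(C)=O`?

C8-C6 and O4-C9 are the two bonds that form, in the same step, as `C=CC[N+:7](=[CH2:8])[O-:4].CN(C)C(=O)[CH:6]=[CH2:9]>>C=CC[N:7]1[CH2:8][C@H:6](C(=O)N(C)C)[CH2:9][O:4]1` draws it for the dimethylcarbamoyl member. C8-N7 drops to a single bond, and C6-C9 drops to a single bond. The new ring holds five atoms: N7, C8, C6, C9 and O4. The dipole stays unchanged. The group that varies stands on C6, an atom that takes up one of the new bonds. In the dimethylcarbamoyl member C6 carries a carbonyl carbon; in the acetyl(methyl)amino member C6 carries a nitrogen, and the carbonyl group sits on that nitrogen.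

How high is the barrier in each member? How far have the new bonds come at the transition state, and how evenly? What charge sits on C6 and on C9 there? Where does the step end?

For the energies, the level is ωB97M-V/def2-TZVP//B3LYP-D3(BJ)/def2-SVP in the gas phase, the energies are given in electronic energy and a barrier is counted from the separated molecules, unless something else is named. On the barrier, from the dimethylcarbamoyl member to the acetyl(methyl)amino member the barrier in electronic energy above the separated molecules at ωB97M-V/def2-TZVP//B3LYP-D3(BJ)/def2-SVP in the gas phase goes up by 13.8 kcal/mol, from 4.1 kcal/mol to 17.9 kcal/mol.

Next come the two transition states. The dimethylcarbamoyl member passes through an endo, s-cis transition state, and the acetyl(methyl)amino member through an endo one. For what comes now, by bond order is meant the Wiberg bond order in the IAO basis, by charge the IAO charge, at B3LYP-D3(BJ)/def2-SVP. Along the path, the transition state is central in both members.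

How far have C8-C6, the bond that ends on the carbon bearing the group, and O4-C9 come in each member? Across the pair, the two members are about the same in the mean share of their change in bond order that the two forming bonds have made, the charge on C8 and the charge on O4, all at the transition state. At the transition state of the acetyl(methyl)amino member, C8-C6 and O4-C9 are about equally far along. On how evenly the bonds change, the synchronicity at the transition state of the acetyl(methyl)amino member, 0.98, is larger than that at the transition state of the dimethylcarbamoyl member, 0.88.

The step ends in the product, with the ring of five atoms closed and the group still on C6, and there the reaction energy in electronic energy between the separate, relaxed molecules of the two sides at ωB97M-V/def2-TZVP//B3LYP-D3(BJ)/def2-SVP in the gas phase for the acetyl(methyl)amino member, -29.2 kcal/mol, is higher than that for the dimethylcarbamoyl member, -36.7 kcal/mol. The two members also stand side by side in a second set of barriers, where the barrier in electronic energy above the separated molecules at B3LYP-D3(BJ)/def2-SVP in the gas phase for the dimethylcarbamoyl member, -1.4 kcal/mol, is lower than that for the acetyl(methyl)amino member, 12.4 kcal/mol.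

Back at the transition states, the charges on the two alkene carbons come next. On C6, the carbon bearing the group, the charge on C6 at the transition state of the acetyl(methyl)amino member, -0.10 e, is more positive than that at the transition state of the dimethylcarbamoyl member, -0.26 e. On its partner C9, the charge on C9 at the transition state of the dimethylcarbamoyl member, -0.17 e, is more positive than that at the transition state of the acetyl(methyl)amino member, -0.23 e.

Does the charge on C9 go along with the barrier in this pair?

In this pair the lower barrier in electronic energy above the separated molecules at ωB97M-V/def2-TZVP//B3LYP-D3(BJ)/def2-SVP in the gas phase goes with the less negative charge on C9 at the transition state.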